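`CCC(=O)[C:1]1=[C:9](C(=O)OC)[C:8](=[O:3])[C:10](=[O:4])[N:7]1C`

Start with the drawing. The ring has five members: C1, C9, C8, C10 and N7. C1 carries the propanoyl group and is double-bonded to C9, and C9 carries the methyl ester group. C8 and C10 are neighbouring carbonyl carbons, C8 with O3 and C10 with O4. N7 bears a methyl group and is bonded to both C10 and C1, so C10 is an amide carbonyl.

The reaction as drawn: `CCC(=O)[C:1]1=[C:9](C(=O)OC)[C:8](=[O:3])[C:10](=[O:4])[N:7]1C>>CCC(=O)/[C:1]([C:9](C(=O)OC)=[C:8]=[O:3])=[N:7]\C.[C-:10]#[O+:4]`.

As drawn, from left to right, this step is a loss of carbon monoxide from a pyrrole-2,3-dione to an imidoylketene.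

Bookkeeping from the structures: N7-C10 and C10-C8 break, and C10 leaves with O4 as carbon monoxide. In the open chain, N7-C1 rises to a double bond, C9-C1 drops to a single bond, and C8-C9 rises to a double bond. C9, C8 and O3 make up the ketene unit, and C1 and N7 make up the imine.

What should the energy do? The forecaster reasoned that the triple bond of carbon monoxide and the extended conjugation of the chain would favour the products. Two sigma bonds spent for one new pi bond should pull the other way, and the separated products were expected to end above the reactant. The forecaster expected both bonds to C10 to lengthen at the saddle point, with the nitrogen lone pair feeding the forming imine. The ester group on C9 and the acyl group on C1 should ease the climb through ketene and imine conjugation.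

Now the convention for everything below: unless something else is named, an energy here is an electronic energy at ωB97M-V/def2-TZVP on geometries from B3LYP-D3(BJ)/def2-SVP in the gas phase, and a barrier is counted from the reactant at its lowest located minimum.

The step faces a barrier in electronic energy above the reactant at its lowest located minimum at ωB97M-V/def2-TZVP//B3LYP-D3(BJ)/def2-SVP in the gas phase that comes to 41.1 kcal/mol.

On the height of the climb, the blind forecast of 38.0 kcal/mol for the barrier in electronic energy above the reactant at its lowest located minimum at ωB97M-V/def2-TZVP//B3LYP-D3(BJ)/def2-SVP in the gas phase was 3.1 kcal/mol too low.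

Next, the other kinds of energy for this same saddle point. Zero-point energy is the vibrational energy a molecule keeps even at absolute zero.

With that term included, the step faces a barrier in electronic energy with zero-point energy above the reactant at its lowest located minimum at ωB97M-V/def2-TZVP//B3LYP-D3(BJ)/def2-SVP in the gas phase that comes to 37.7 kcal/mol.

Enthalpy comes next, with a barrier in enthalpy above the reactant at its lowest located minimum at ωB97M-V/def2-TZVP//B3LYP-D3(BJ)/def2-SVP in the gas phase that comes to 38.4 kcal/mol.

Free energy then brings a barrier in free energy (harmonic, 1 atm) above the reactant at its lowest located minimum at ωB97M-V/def2-TZVP//B3LYP-D3(BJ)/def2-SVP in the gas phase that comes to 37.2 kcal/mol.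

Changing how the low modes are handled leaves a barrier in free energy (low modes after Grimme, 1 atm) above the reactant at its lowest located minimum at ωB97M-V/def2-TZVP//B3LYP-D3(BJ)/def2-SVP in the gas phase that comes to 37.1 kcal/mol.

The standard state is the last thing to switch, and the harmonic treatment then shows a barrier in free energy (harmonic, 1 M) above the reactant at its lowest located minimum at ωB97M-V/def2-TZVP//B3LYP-D3(BJ)/def2-SVP in the gas phase that comes to 37.2 kcal/mol.

The low-mode treatment gives a barrier in free energy (low modes after Grimme, 1 M) above the reactant at its lowest located minimum at ωB97M-V/def2-TZVP//B3LYP-D3(BJ)/def2-SVP in the gas phase that comes to 37.1 kcal/mol.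

Now for where the step leads.

The path closes with a reaction energy in electronic energy between the minima at the two ends of the path at ωB97M-V/def2-TZVP//B3LYP-D3(BJ)/def2-SVP in the gas phase that comes to 24.8 kcal/mol.

The calculation also holds a reaction energy in electronic energy between the minima at the two ends of the path at B3LYP-D3(BJ)/def2-SVP in the gas phase that comes to 34.4 kcal/mol.

Full separation brings a reaction energy in electronic energy between the separate, relaxed molecules of the two sides at ωB97M-V/def2-TZVP//B3LYP-D3(BJ)/def2-SVP in the gas phase that comes to 27.9 kcal/mol.

The blind forecast of 12.0 kcal/mol for the reaction energy in electronic energy between the separate, relaxed molecules of the two sides at ωB97M-V/def2-TZVP//B3LYP-D3(BJ)/def2-SVP in the gas phase was 15.9 kcal/mol too low.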